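Groups on and next to the reacting atoms, straight off the drawing: `CCC[CH2:2][CH2:7][N+:6](C)(C)[O-:3]>>CCC[CH:2]=[CH2:7].C[N:6](C)[OH:3]`. The step drawn here, read from left to right, is a Cope elimination. The reactant is an amine oxide with a pentyl chain. N6 carries two methyl groups, the chain through C7, and O3; N6 has the formal positive charge and O3 the formal negative one. C7 is a methylene bonded to N6 and C2. C2 is a methylene too, bearing H2 and the propyl rest of the chain. On the right stand two neutral molecules: the alkene `[CH2:7]=[CH:2]CCC` and the hydroxylamine `C[N:6](C)[OH:3]`. H2 passes from C2 to O3: H2-C2 breaks and H2-O3 forms. C7-N6 breaks as well. C2-C7 rises to a double bond, with C7 as the terminal methylene of the alkene. As its zero a barrier has the reactant at its lowest located minimum; the barriers told here are electronic energies, all at B3LYP-D3(BJ)/def2-SVP; no structure was relaxed in a solvent model: each such model acts on the gas-phase geometries as they are. For this step a barrier of 24.6 kcal/mol in a conductor-like polarizable continuum model of acetonitrile stands beside one of 23.5 kcal/mol in the SMD (solvation model based on density) continuum model of acetonitrile; that makes a shift of -1.1 kcal/mol. Taking the 64 counted steps of the class together, the same change of model shifts the barrier by -1.2 kcal/mol in the median, and by -1.6 kcal/mol to -0.8 kcal/mol in eight of ten; this step, itself counted, lies within that span. If a further step of this class is in question, the estimate of the barrier in the SMD model of acetonitrile is the value in the conductor-like model of acetonitrile less 1.2 kcal/mol, in most cases within 0.4 kcal/mol, the span's greatest distance from the median; the margin is as wide as the shift scatters in the class and says nothing of a model's accuracy. On the present step 24.6 kcal/mol less 1.2 kcal/mol comes out at 23.4 kcal/mol, and the calculation in the SMD model of acetonitrile has 23.5 kcal/mol, and that leaves 0.1 kcal/mol, inside the margin; without the 1.2 kcal/mol of the rule the gap is 1.1 kcal/mol.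

How often such an estimate holds was counted on some computed cases of the class; for further cases it may hold less often.

On the same geometries the more reliable ωB97M-V/def2-TZVP puts this step's gas-phase barrier 8.1 kcal/mol higher than B3LYP-D3(BJ)/def2-SVP does.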